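`CSc1ccc([N:8]=[N+:7]=[N-:9])cc1.N#C[C:1](C#N)=[CH2:6]>>CSc1ccc([N:8]2[N:7]=[N:9][C:1](C#N)(C#N)[CH2:6]2)cc1`

`C[Si](C)(C)[N:8]=[N+:7]=[N-:9].N#C[C:1](C#N)=[CH2:6]>>C[Si](C)(C)[N:8]1[N:7]=[N:9][C:1](C#N)(C#N)[CH2:6]1`

The two reactions shown share their class: either one, taken from left to right as drawn, is a 1,3-dipolar cycloaddition of an azide to an alkene.

One group differs between the two structures: the group on N8 is a 4-(methylthio)phenyl ring in the 4-(methylthio)phenyl member and a trimethylsilyl group in the trimethylsilyl member. On the left-hand side of each reaction stand two molecules. One is the azide, a chain of three nitrogens running N8, N7, N9, drawn with double bonds along it, a positive formal charge on N7 and a negative one on N9. The other is the alkene: C1 and C6 are joined by a double bond, with two cyano groups on C1 and two hydrogens on C6. On the right-hand side of each reaction stands a single molecule with a ring of five atoms: N8, N7, N9, C1 and C6. In both members, two new bonds appear on the right-hand side: N8-C6 forms and N9-C1 forms. C6-C1 drops to a single bond. N8 now holds N7 by a single bond, and the formal charges on N7 and N9 are gone. The changed group sits directly on N8, an atom with a new bond, on both sides of each reaction. In the 4-(methylthio)phenyl member a ring carbon is attached to N8, and the methylthio group stands on the ring carbon opposite it. In the trimethylsilyl member a silicon carrying three methyl groups is attached to N8. On the right-hand side N8 is a member of the new ring, and the changed group stands outside that ring.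

Both reaction energies are defined alike: the difference between the separate, relaxed molecules of the two sides, with the left-hand side subtracted; two reaction energies within 1.0 kcal/mol of each other are too close to call; otherwise the more negative one is named as the lower; neither the kind of energy nor the level changes: each number is an electronic reaction energy at B3LYP-D3(BJ)/def2-SVP; in the solvent model no structure is relaxed again: reactants and products stand as optimised in the gas phase.

The 4-(methylthio)phenyl member's reaction energy in the gas phase amounts to -16.8 kcal/mol, the trimethylsilyl member's to -12.3 kcal/mol; the two differ by 4.5 kcal/mol, with the 4-(methylthio)phenyl member the lower.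

For the reaction energy in a conductor-like polarizable continuum model of acetonitrile the calculation returns -17.2 kcal/mol for the 4-(methylthio)phenyl member and -12.5 kcal/mol for the trimethylsilyl member; the difference comes to 4.7 kcal/mol, and the lower value belongs to the 4-(methylthio)phenyl member.

Run the trimethylsilyl member's reaction forwards and the 4-(methylthio)phenyl member's backwards, on paper: the energy of that exchange is the trimethylsilyl member's reaction energy less the 4-(methylthio)phenyl member's.

The shifts from the gas phase to the conductor-like model of acetonitrile are -0.4 kcal/mol (the 4-(methylthio)phenyl member) and -0.2 kcal/mol (the trimethylsilyl member); that takes the difference from +4.5 kcal/mol to +4.7 kcal/mol: a change of 0.2 kcal/mol.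

For this class the count runs over 837 pairs, which draw on 758 reactions: one reaction energy shifts by 1.0 kcal/mol and a pair's difference by 0.5 kcal/mol (median sizes); in eight pairs out of ten the difference changes by 1.3 kcal/mol at most; 574 pairs can be ranked in the gas phase, and in the conductor-like model of acetonitrile the ranking is unchanged in 505, reversed in 8 and lost, as too close, in 61; the pairs counted for the class include this pair.

In the case of one more pair from this class, take the difference as it stands in the gas phase and use that value in the conductor-like model of acetonitrile: eight pairs out of ten stay within 1.3 kcal/mol; the ranking is kept in 505 of 574 ranked pairs; for a single reaction energy the median shift is 1.0 kcal/mol: at least twice a difference's 0.5 kcal/mol; the counts compare one setting with the other and give no verdict on the continuum model.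

For this pair the rule is off by 0.2 kcal/mol, a miss within the 1.3 kcal/mol that covers eight pairs in ten; the 4-(methylthio)phenyl member stays the lower member, in the gas phase and in the conductor-like model of acetonitrile.

How often such an estimate holds was counted on some computed cases of the class; for further cases it may hold less often.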